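The 3-nitrophenyl member: `C/[N:4]=[CH:8]/[CH:3]=[C:2](/c1cccc([N+](=O)[O-])c1)[CH3:6]>>C[NH:4]/[CH:8]=[CH:3]\[C:2](c1cccc([N+](=O)[O-])c1)=[CH2:6]`

The chloro member: `C/[N:4]=[CH:8]/[CH:3]=[C:2](/Cl)[CH3:6]>>C[NH:4]/[CH:8]=[CH:3]\[C:2](Cl)=[CH2:6]`

Taken from left to right as drawn, each of the two reactions is a [1,5] sigmatropic shift of hydrogen from a methyl group, cis to the imine carbon and facing the lone pair of nitrogen, to the nitrogen of a 1-azadiene, giving a dienamine.

Both reactions share one chain of named atoms, N4, C8, C3, C2 and C6, with a methyl group on N4, and H6 is the one hydrogen whose bonds change. On the left-hand side of each stands an imine in which C6 is a methyl carbon on C2. On the right-hand side of each stands a dienamine in which C6 is a terminal methylene carbon. The H6-N4 bond is new on the right-hand side, and the H6-C6 bond is gone there. C6-C2 and C3-C8 are single bonds on the left-hand side and double bonds on the right-hand side; C2-C3 and C8-N4 are double bonds on the left-hand side and single bonds on the right-hand side.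

The one group that is changed stands on C2 on both sides. In the 3-nitrophenyl member it is a benzene ring bonded to C2 through one ring carbon, with the nitro group meta to that carbon, further off from the chain. In the chloro member it is a chlorine atom bonded to C2. C2 is itself an atom whose bonds change, with C3 and C6 as its neighbours in the chain, and N4 lies three bonds from it, through C3 and C8.

Two reaction energies within 1.0 kcal/mol of each other are too close to call; otherwise the more negative one is named as the lower; reactants and products keep the structures optimised at B3LYP-D3(BJ)/def2-SVP, at whichever level their energy is computed; only the level changes; the reaction energies stay electronic and in the gas phase; one definition serves both members: right-hand side less left-hand side, taken between the reactant and the product, each at its lowest located minimum.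

The reaction energies at B3LYP-D3(BJ)/def2-SVP are 2.0 kcal/mol (the 3-nitrophenyl member) and 1.7 kcal/mol (the chloro member); the two differ by 0.3 kcal/mol: too close to call.

The 3-nitrophenyl member has a reaction energy of 1.7 kcal/mol at ωB97M-V/def2-TZVP, the chloro member one of 3.9 kcal/mol; the two differ by 2.2 kcal/mol, with the 3-nitrophenyl member the lower.

On paper, the chloro member's reaction forwards and the 3-nitrophenyl member's backwards add up to an exchange, whose energy is the chloro member's reaction energy less the 3-nitrophenyl member's.

On going from B3LYP-D3(BJ)/def2-SVP to ωB97M-V/def2-TZVP the reaction energy of the 3-nitrophenyl member shifts by -0.3 kcal/mol, the one of the chloro member by +2.2 kcal/mol; the difference reads -0.3 kcal/mol at B3LYP-D3(BJ)/def2-SVP and +2.2 kcal/mol at ωB97M-V/def2-TZVP and so changes by 2.5 kcal/mol.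

Within the class (163 counted pairs from 135 reactions), this change of level shifts a reaction energy by 0.9 kcal/mol and the difference within a pair by 0.7 kcal/mol, median sizes; in eight pairs out of ten the difference changes by at most 1.6 kcal/mol; 108 pairs can be ranked at B3LYP-D3(BJ)/def2-SVP, and at ωB97M-V/def2-TZVP the ranking is unchanged in 87, reversed in 3 and lost, as too close, in 18; this pair is one of the pairs counted for the class.

If a pair is a new one of this class, the difference at ωB97M-V/def2-TZVP can be put equal to the one at B3LYP-D3(BJ)/def2-SVP, a rule that is off by 1.6 kcal/mol or less eight times out of ten; the lower member stays the lower in 87 of 108 pairs that can be ranked; one reaction energy alone shifts by 0.9 kcal/mol in the median, more than the 0.7 kcal/mol of a difference but short of double; the accuracy of either level is not what these counts test.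

In this pair the difference changes by 2.5 kcal/mol, outside the rule's 1.6 kcal/mol; the call is too close at B3LYP-D3(BJ)/def2-SVP; at ωB97M-V/def2-TZVP the lower reaction energy belongs to the 3-nitrophenyl member.

How often such an estimate holds was counted on some computed cases of the class; for further cases it may hold less often.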